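`[N-:3]=[N+:5]=[O:4].CC(C)C[CH:1]=[CH2:6]>>CC(C)C[C@@H:1]1[N:3]=[N:5][O:4][CH2:6]1`

`[N-:3]=[N+:5]=[O:4].C1CC1[CH:1]=[CH2:6]>>C1CC1[C@@H:1]1[N:3]=[N:5][O:4][CH2:6]1`

Read from left to right, both reactions drawn here are of one class: each is a 1,3-dipolar cycloaddition of nitrous oxide to an alkene.

The single change between the two structures is the group on C1: an isobutyl group in the isobutyl member, attached through its methylene carbon, and a cyclopropyl group in the cyclopropyl member, a ring of three carbons attached through one of them. Everything else is common to both. Nitrous oxide is an unbranched chain of N3, N5 and O4, with a formal positive charge on the central atom N5 and a formal negative charge on the terminal atom N3. The alkene has its double bond between C1 and the methylene carbon C6. Two bonds form: O4-C6 and N3-C1. O4-N5 drops to a single bond, C6-C1 drops to a single bond, and no bond breaks outright. The changed group sits directly on a reacting atom, C1, the atom that receives the new bond to N3. Each product is a ring of five atoms, C1, N3, N5, O4 and C6, with a double bond between N3 and N5 and the group on C1.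

At 1.0 kcal/mol or less a gap counts as too close to call; the barriers are given at B3LYP-D3(BJ)/def2-SVP, in the gas phase, all of them; the zero of both barriers is the separated molecules; each structure is optimised at B3LYP-D3(BJ)/def2-SVP, and the harmonic frequencies are computed on it at the same level; a free energy here means 298.15 K and an ideal gas at 1 atm for every molecule; the free energy, unlike the electronic energy, counts that two separate molecules give up free motion to reach one saddle point.

In electronic energy the barrier is 23.7 kcal/mol for the isobutyl member and 24.8 kcal/mol for the cyclopropyl member; between the two lies a gap of 1.1 kcal/mol, the isobutyl member being the lower.

In free energy, the isobutyl member has a barrier of 35.8 kcal/mol and the cyclopropyl member one of 36.5 kcal/mol; at 0.7 kcal/mol apart the two are too close to call.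

Between electronic energy and free energy the two barriers move by +12.1 kcal/mol (the isobutyl member) and +11.7 kcal/mol (the cyclopropyl member); the gap, the cyclopropyl member's barrier less the isobutyl member's, goes from +1.1 kcal/mol to +0.7 kcal/mol: a move of 0.4 kcal/mol.

For the 214 pairs counted in this class, which 201 reactions make up, barriers move by 12.1 kcal/mol in the median, gaps by 0.3 kcal/mol, each taken without its sign; in eight of ten pairs the gap moves by 0.7 kcal/mol at most; among the 120 pairs with a called gap in electronic energy the order is the same in free energy for 103, the other way round for none and too close to call for 17; this pair is among those counted.

With a further pair of the class in view, carry the gap over from electronic energy to free energy unchanged and allow 0.7 kcal/mol, which covers eight cases of ten; against a gap's 0.3 kcal/mol, a barrier's own median move is 12.1 kcal/mol: twice as much or more; these numbers are on the change of the kind of energy alone, not on how true the harmonic treatment is.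

Worked on this pair: a move of 0.4 kcal/mol, within the allowance of 0.7 kcal/mol; and the order that is called in electronic energy cannot be called in free energy.

How often such an estimate holds was counted on some computed cases of the class; for further cases it may hold less often.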